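What becomes of this ring ketone when it gives up carbon monoxide, and what barrier stands in its way?

Start with the groups on and next to the atoms that change in `COc1ccc([C:8]2=[CH:4][CH2:7][C:5](=[O:1])[C@@H:3]2C)cc1>>COc1ccc(/[C:8]([CH:4]=[CH2:7])=[CH:3]/C)cc1.[C-:5]#[O+:1]`. C5 is the carbonyl carbon, double-bonded to O1, and its two carbon neighbours are C3 and C7. C3 is a stereocentre: it bears a methyl group and one hydrogen. C7 is a ring methylene carbon with two hydrogens. C7 is bonded to C4, which bears one hydrogen, and C4 is double-bonded to C8. C8 bears a para-methoxyphenyl group and no hydrogen, and its remaining bond goes to C3. The atoms C3, C5, C7, C4 and C8 make up a five-membered ring.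

The step drawn here, read from left to right, is a cheletropic loss of carbon monoxide from a cyclic ketone to a diene.

Two bonds break, C7-C5 and C3-C5, and both belong to the carbonyl carbon. C5 and O1 leave as the pair `[C-:5]#[O+:1]`, where C5 is bonded to O1 alone by a triple bond, with a formal minus charge on C5 and a formal plus charge on O1. The four carbons left behind form the open-chain diene `[CH2:7]=[CH:4]/[C:8](=[CH:3]\C)c1ccc(OC)cc1`. In it, C7-C4 rises to a double bond, C8-C3 rises to a double bond, and C4-C8 drops to a single bond. C7 is now a terminal methylene end, and C3 is a doubly bonded carbon with its methyl group and hydrogen, so its stereocentre is gone. C8 keeps its para-methoxyphenyl group, and each hydrogen stays on its carbon.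

Counted from the reactant at its lowest located minimum; in this class one molecule passes through the saddle point; all at B3LYP-D3(BJ)/def2-SVP in the gas phase, the geometries and harmonic frequencies too.

Vibrations keep half a quantum each even at absolute zero: the zero-point energy; its change on the way to the saddle point goes into the barrier.

In electronic energy 58.4 kcal/mol, with zero-point energy 55.5 kcal/mol: this reaction's correction comes to -2.9 kcal/mol.

383 reactions counted for the class: a median correction of -2.5 kcal/mol, four in five between -2.8 kcal/mol and -2.3 kcal/mol.

Taking 2.5 kcal/mol off the electronic barrier of each of these reactions gave the one with zero-point energy to within 0.3 kcal/mol in at least four cases in five: the margin to keep.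

For this reaction the median correction gives 55.9 kcal/mol, the computed barrier 55.5 kcal/mol: a gap of 0.4 kcal/mol, outside the margin.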